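`CC(C)[C:8]#[N+:1][CH-:3][C:4](C)=[C:9](C)[CH3:5]>>CC(C)/[CH:8]=[N:1]/[CH:3]=[C:4](/C)[C:9](C)=[CH2:5]`

`C[C:9]([CH3:5])=[C:4](C)[CH-:3][N+:1]#[C:8]C#N>>C[C:9](=[CH2:5])/[C:4](C)=[CH:3]\[N:1]=[CH:8]\C#N`

Each of the two reactions drawn here, read from left to right, is a [1,6] shift of hydrogen from a methyl group, cis to the dipole on the far carbon of the vinyl group, to the nitrile carbon of a C-vinyl nitrile ylide, giving a 2-azatriene.

In both the isopropyl member and the cyano member, the same chain of six atoms reacts: C8, N1, C3, C4, C9 and C5. Each reactant is a nitrile ylide, drawn with a positive charge on N1 and a negative charge on C3, and N1 is triple-bonded to C8. C3 is joined to C4, which is double-bonded to C9; these two carbons make up the vinyl group. C4 carries one methyl group and C9 carries two, and one of those two, C5, holds H5. In each reaction H5-C5 breaks and H5-C8 forms in the same step. Along the chain, C5-C9 rises to a double bond, C4-C3 rises to a double bond, and C9-C4 drops to a single bond. The link between N1 and C8 is drawn triple in the reactant and double in the product. The one group that differs is the substituent on C8: an isopropyl group in the isopropyl member, a cyano group in the cyano member. It sits directly on the atom that gains H5, at the opposite end of the chain from C5. Each product is an uncharged azatriene in which C8 bears both the former H5 and that group.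

Gaps of 1.0 kcal/mol or less are left uncalled; the geometries come from B3LYP-D3(BJ)/def2-SVP for both kinds of energy, the harmonic frequencies from the same level; the barriers are given at B3LYP-D3(BJ)/def2-SVP, in the gas phase, all of them; either member's barrier starts from the reactant at its lowest located minimum; for the free energies every molecule counts as an ideal gas at 1 atm and 298.15 K.

In electronic energy the barrier is 12.2 kcal/mol for the isopropyl member and 13.9 kcal/mol for the cyano member; the isopropyl member's is the lower by 1.7 kcal/mol.

In free energy, the isopropyl member has a barrier of 13.1 kcal/mol and the cyano member one of 13.5 kcal/mol: 0.4 kcal/mol apart, and so too close to call.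

From electronic energy to free energy the isopropyl member's barrier moves by +0.9 kcal/mol and the cyano member's by -0.4 kcal/mol: the gap (the cyano member's barrier less the isopropyl member's) goes from +1.7 kcal/mol to +0.4 kcal/mol and so moves by 1.3 kcal/mol.

Across 123 counted pairs of 113 reactions in this class, a gap moves by 0.3 kcal/mol in the median where a barrier moves by 0.7 kcal/mol (sizes alone), and by 0.8 kcal/mol or less in eight pairs of ten; taken over the 40 pairs whose gap is called in electronic energy: the same order in free energy in 30, the other order in none, too close to call in 10; this pair is among those counted.

Turning to a further pair of the class, the gap in electronic energy carries over to free energy as it is, within 0.8 kcal/mol in eight cases of ten; a single barrier is another matter: its median move, 0.7 kcal/mol, is at least twice the gap's, 0.3 kcal/mol; these numbers are on the change of the kind of energy alone, not on how true the harmonic treatment is.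

The gap of this pair moves by 1.3 kcal/mol, which lies beyond the 0.8 kcal/mol that covers eight cases of ten; the order of the two is called in electronic energy and too close to call in free energy.

How often such an estimate holds was counted on some computed cases of the class; for further cases it may hold less often.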